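Let me look at what is drawn. The azide is `N#Cc1ccc([N:7]=[N+:2]=[N-:4])cc1`. N7 carries the aryl ring, N2 stands in the middle, and N4 is the terminal nitrogen. The cyano group sits para to N7 on that ring. All four members use this same azide. I fix that and move on.

The alkyne partners are where things change. In the methoxy member the partner is `CO[C:9]#[C:3]C`: a methyl group on C3, a methoxy group on C9. The other three partners are `C[C:3]#[C:9]C(F)(F)F`, `C[C:3]#[C:9]CO` and `CS[C:9]#[C:3]C`. I read them one at a time. Each has the methyl group on C3. On C9 they carry a trifluoromethyl group, a hydroxymethyl group and a methylthio group. Every difference sits on C9 itself.

Now I sort them. In the methoxy and methylthio members, a heteroatom is bonded straight to C9: oxygen in one, sulfur in the other. In the trifluoromethyl and hydroxymethyl members, a carbon is bonded to C9, and the fluorines or the hydroxyl group stand on that carbon. That gives me two pairs.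

What has to happen? Here is the methoxy case as drawn: `N#Cc1ccc([N:7]=[N+:2]=[N-:4])cc1.CO[C:9]#[C:3]C>>CO[c:9]1[n:4][n:2][n:7](-c2ccc(C#N)cc2)[c:3]1C`. Two bonds form, N7-C3 and N4-C9. The same two labels apply in all four members. The product has a ring of five atoms: N7, N2, N4, C9 and C3. The aryl ring stays on N7, beside the methyl-bearing C3. The varied group stays on C9, beside N4.

Before any number, I set down what a forecaster reasoned from these drawings alone. The forecaster reasoned that the groups on C9 would decide the barrier. It reasoned that N7 would act as the nucleophilic end of the azide and that N4 would act as the electrophilic end. The forecaster thought that a trifluoromethyl group on C9 would make C3 the electrophilic alkyne carbon. It expected that N7 would attack just that carbon. The forecaster concluded that this member would have the lowest barrier.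

The forecaster thought that the methoxy group would make C3 the nucleophilic alkyne carbon. It reasoned that such a carbon would want to bond to the electrophilic N4. The forecaster argued that a path with N4 on C9 would work against that polarization, and it judged that the methoxy member would have the highest barrier. The forecaster thought that the methylthio group would be a weaker and softer donor. It reasoned that sulfur would lower the empty orbital of the alkyne, and it expected that the mismatch would cost less. The hydroxymethyl group was thought to be nearly neutral. The forecaster expected that this member would sit between the methylthio and the methoxy members.

Now I need energies. Unless something else is named, barriers are counted from the separated molecules and given in electronic energy, in the gas phase, at ωB97M-V/def2-TZVP//B3LYP-D3(BJ)/def2-SVP. Concerning the four barriers, the blind forecast that the barriers would rise in the order the trifluoromethyl member, the methylthio member, the hydroxymethyl member and the methoxy member holds as far as the calculation tells them apart: in rising order of the barrier in electronic energy above the separated molecules at ωB97M-V/def2-TZVP//B3LYP-D3(BJ)/def2-SVP in the gas phase: the trifluoromethyl member, 19.1 kcal/mol, and the hydroxymethyl member, 19.2 kcal/mol, and the methylthio member, 19.8 kcal/mol, about the same; the methoxy member, 22.4 kcal/mol. The spread across the series comes to a range of 3.3 kcal/mol between the lowest and the highest value of the barrier in electronic energy above the separated molecules at ωB97M-V/def2-TZVP//B3LYP-D3(BJ)/def2-SVP in the gas phase in the series. A second spread stands beside it: a range of 3.4 kcal/mol between the lowest and the highest value of the barrier in electronic energy above the separated molecules at B3LYP-D3(BJ)/def2-SVP in the gas phase in the series.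

Which other quantity changes from member to member? I take one at a time. The reaction energy for the whole ring closure comes up now. In rising order of the reaction energy in electronic energy between the separate, relaxed molecules of the two sides at ωB97M-V/def2-TZVP//B3LYP-D3(BJ)/def2-SVP in the gas phase: the methoxy member, -79.0 kcal/mol; the trifluoromethyl member, -71.5 kcal/mol, and the hydroxymethyl member, -70.9 kcal/mol, about the same; the methylthio member, -69.2 kcal/mol.

Next I go to the transition state, where each forming bond has a definite distance. I take N7-C3 across the series. In rising order of the length of N7-C3 at the transition state: the methylthio member, 2.27 Å, and the trifluoromethyl member, 2.29 Å, about the same; the methoxy member, 2.34 Å, and the hydroxymethyl member, 2.35 Å, about the same. Then I turn to the other forming bond, member by member. The optimised structures have N4-C9 at 2.12 Å at the transition state of the methoxy member, N4-C9 at 2.10 Å at the transition state of the trifluoromethyl member and N4-C9 at 2.07 Å at the transition state of the hydroxymethyl member. That leaves N4-C9 at 2.12 Å at the transition state of the methylthio member.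

Inside one member I can set the two distances side by side, and I pick the trifluoromethyl member. N7-C3 at the transition state of the trifluoromethyl member, 2.29 Å, is longer than N4-C9, 2.10 Å.

Distance is one gauge of progress. Bond order is another, and I want it as well. By bond order is meant the Wiberg bond order in the IAO basis, at B3LYP-D3(BJ)/def2-SVP. Staying with the trifluoromethyl member, N7-C3 has made 19% of its change in bond order at the transition state of the trifluoromethyl member, and N4-C9 has made 24% of its change in bond order. At the transition state of the trifluoromethyl member, N4-C9 and N7-C3 are about equally far along.

Now the other three, one pair at a time. N7-C3 has made 18% of its change in bond order at the transition state of the methoxy member, and N4-C9 has made 23% of its change in bond order. N7-C3 has made 18% of its change in bond order at the transition state of the hydroxymethyl member, and N4-C9 has made 26% of its change in bond order. N7-C3 has made 20% of its change in bond order at the transition state of the methylthio member, and N4-C9 has made 24% of its change in bond order.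

One fact remains for the whole series, and I finish on it. The transition state is early in all four members.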